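`CC(=O)O[CH2:9][CH2:6][O:8][CH:3]=[O:2]>>CC(=O)O[CH:9]=[CH2:6].[O:8]=[CH:3][OH:2]`

`C[CH2:9][CH2:6][O:8][CH:3]=[O:2]>>C[CH:9]=[CH2:6].[O:8]=[CH:3][OH:2]`

Read from left to right, both reactions drawn here are of one class: each is an ester pyrolysis (syn elimination of an acid from a carboxylic or carbonic ester).

What stays the same in both reactions is the formate end and the reacting atoms. O8 links C6 to the formyl carbon C3, which also carries O2 by a double bond, and C9, bonded to C6, bears H9. In both members, H9-O2 forms, while H9-C9 and C6-O8 break; C9-C6 and O8-C3 each rise to a double bond, and C3-O2 drops to a single bond. The reacting atoms H9, O2, C3, O8, C6 and C9 form a ring of six atoms at the transition state. The one change is the group on O8: 2-acetoxyethyl in one member, propyl in the other. Its varied part sits directly on C9, an atom of the reacting ring: an acetoxy group in the 2-acetoxyethyl member, a methyl group in the propyl member. Both members give formic acid, with the former H9 on O2; the alkene is vinyl acetate in the 2-acetoxyethyl member and propene in the propyl member.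

Each structure is the one optimised at B3LYP-D3(BJ)/def2-SVP, whatever the level of its energy; the numbers compared are electronic energies in the gas phase; at 1.0 kcal/mol or less a gap counts as too close to call; for either member a barrier is the height above the reactant at its lowest located minimum.

At B3LYP-D3(BJ)/def2-SVP, the 2-acetoxyethyl member has a barrier of 52.8 kcal/mol and the propyl member one of 49.8 kcal/mol: the two lie 3.0 kcal/mol apart, and the propyl member has the lower barrier.

The barriers at B3LYP-D3(BJ)/def2-TZVP are 51.2 kcal/mol for the 2-acetoxyethyl member and 48.8 kcal/mol for the propyl member; the gap is 2.4 kcal/mol, and the lower barrier is the propyl member's.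

The change from B3LYP-D3(BJ)/def2-SVP to B3LYP-D3(BJ)/def2-TZVP moves the 2-acetoxyethyl member's barrier by -1.6 kcal/mol and the propyl member's by -1.0 kcal/mol; the propyl member's barrier less the 2-acetoxyethyl member's makes a gap of -3.0 kcal/mol before the change and of -2.4 kcal/mol after, a move of 0.6 kcal/mol.

Among 157 counted pairs that 169 reactions of the class form, the median size of a barrier's move is 1.2 kcal/mol, that of a gap's move 0.5 kcal/mol; 1.2 kcal/mol or less is the move of eight gaps in ten; the order that is called at B3LYP-D3(BJ)/def2-SVP, in 105 pairs, stands at B3LYP-D3(BJ)/def2-TZVP in 94, is turned round in none and is too close to call in 11; the count takes in this pair too.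

For a further pair of this class, the estimate of the gap at B3LYP-D3(BJ)/def2-TZVP is the gap at B3LYP-D3(BJ)/def2-SVP, to within 1.2 kcal/mol in eight cases of ten; the barriers themselves move at least twice as far: 1.2 kcal/mol in the median against 0.5 kcal/mol; what is counted is what the change of level does to a pair's gap, not the error of either level.

For this pair the gap's move is 0.6 kcal/mol: within the 1.2 kcal/mol that covers eight cases of ten; the propyl member has the lower barrier at B3LYP-D3(BJ)/def2-SVP and at B3LYP-D3(BJ)/def2-TZVP alike: the order holds.

How often such an estimate holds was counted on some computed cases of the class; for further cases it may hold less often.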